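We begin with the bonds that change, and with the drawing that carries them: `CN1CCC[C@H]1COC(=O)c1cc[c:2]([I:4])nc1.[Cu:1]<-1(<-[n]2ccccc2-c2cccc[n]12)[N:3]1C(CCC1)=O>>[Cu:1]<-1(<-[n]2ccccc2-c2cccc[n]12)([c:2]1ncc(cc1)C(OC[C@@H]1CCCN1C)=O)([N:3]1C(CCC1)=O)[I:4]`. In the drawing Cu1-C2 and Cu1-I4 form, and C2-I4 breaks. What happens here is an oxidative addition of an aryl halide to a neutral copper complex. Now we read the partners on the board. The organic partner is an iodopyridine: I4 sits on C2, the ring carbon next to the ring nitrogen, and an ester on the same ring leads through a methylene group to a five-membered ring with a methylated nitrogen. That ring holds the one stereocentre, and it keeps all its bonds through the step. In the starting complex Cu1 holds bipyridine and a deprotonated pyrrolidinone. Both ring nitrogens of the bipyridine sit on Cu1, and they close a five-membered ring with it. The other partner on the metal is attached through N3, which lies in a five-membered ring and carries the carbonyl carbon as a neighbour. Both geometries and energies were taken from OrbMol v2, a neural network potential.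

The drawing leaves us some questions. Do the two partners already sit together? The two drawn molecules lie together as one complex at the start. Does C2 already touch the metal? The aryl halide is not yet bound to Cu1 at the start, and its approach is part of the climb. Which spin state do we carry along? The complex was taken as a singlet throughout.

Next we follow the atoms through the three points. How far apart do C2 and I4 travel? C2-I4 runs from 2.10 Å before the step to 2.40 Å at the saddle point and to 3.07 Å after the step. What happens to the atoms arriving on the metal? Cu1-C2 goes from 2.06 Å in the transition state to 1.89 Å after the step. Cu1-I4 passes from 2.57 Å at the saddle point to 2.51 Å after the step. How does the geometry around Cu1 change? The angle C2-Cu1-I4 is 61° in the transition structure and 88° after the step. At the saddle point the angle N3-Cu1-C2 is 91°, after the step 81°. At the saddle point Cu1-N3 is 1.96 Å, after the step 1.91 Å.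

Now we turn to the energies. OrbMol v2 aims to copy ωB97M-V/def2-TZVPD, and a small network trained at this level on like steps corrected the electronic energies. The electronic energies hold no zero-point energy. Values are gas-phase electronic energy, counted from the starting minimum. On the board we write a climb of 16.0 kcal/mol to the saddle point. A single arrangement and conformer of the partners was followed, and a lower one is not ruled out. The step ends 11.8 kcal/mol above its start, and beside it we write 4.2 kcal/mol for the reverse step. Only this one step of the cycle was calculated.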